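Start with what is drawn: `C[C:8](=[O:2])[C-:4](C)[N+:7]#[C:3]C1CCC1>>C[c:8]1[o:2][c:3](C2CCC2)[n:7][c:4]1C`. C3, the carbon of the triple bond to N7, carries a cyclobutyl ring. N7 bears the formal positive charge and is bonded to C4, which bears the formal negative charge and a methyl group. C4 is joined to C8, and C8 holds a second methyl group and the double bond to O2. The step drawn here, read from left to right, is a ring closure of a C-acyl nitrile ylide to an oxazole. The bond drawn as forming is C3-O2. The product holds a five-membered ring of O2, C3, N7, C4 and C8.

What has to be known about this step? How high is its saddle point? And what does "high" mean here: which kind of energy, counted from which point? A sceptic wants those terms fixed before accepting any figure. Energies are given in electronic energy at ωB97M-V/def2-TZVP//B3LYP-D3(BJ)/def2-SVP in the gas phase and a barrier is counted from the reactant at its lowest located minimum, unless something else is named.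

On those terms, the calculation places this step at a 1.1 kcal/mol barrier at ωB97M-V/def2-TZVP//B3LYP-D3(BJ)/def2-SVP in the gas phase, in electronic energy, above the reactant at its lowest located minimum. What becomes of that figure once vibration is counted? Zero-point energy is the vibrational energy that a molecule keeps even in its ground state. With that term, the step has a 0.8 kcal/mol barrier at ωB97M-V/def2-TZVP//B3LYP-D3(BJ)/def2-SVP in the gas phase, in electronic energy with zero-point energy, above the reactant at its lowest located minimum.

What does enthalpy do to the count? The step shows a 0.3 kcal/mol barrier at ωB97M-V/def2-TZVP//B3LYP-D3(BJ)/def2-SVP in the gas phase, in enthalpy, above the reactant at its lowest located minimum. And free energy, the kind of energy that many readers mean by a barrier? The harmonic treatment gives a 2.2 kcal/mol barrier at ωB97M-V/def2-TZVP//B3LYP-D3(BJ)/def2-SVP in the gas phase, in free energy (harmonic, 1 atm), above the reactant at its lowest located minimum.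

Does that value depend on how the low modes are handled? Treated after Grimme, they give a 1.6 kcal/mol barrier at ωB97M-V/def2-TZVP//B3LYP-D3(BJ)/def2-SVP in the gas phase, in free energy (low modes after Grimme, 1 atm), above the reactant at its lowest located minimum. What about the standard state? The harmonic value at the new standard state is a 2.2 kcal/mol barrier at ωB97M-V/def2-TZVP//B3LYP-D3(BJ)/def2-SVP in the gas phase, in free energy (harmonic, 1 M), above the reactant at its lowest located minimum. The Grimme treatment at that standard state gives a 1.6 kcal/mol barrier at ωB97M-V/def2-TZVP//B3LYP-D3(BJ)/def2-SVP in the gas phase, in free energy (low modes after Grimme, 1 M), above the reactant at its lowest located minimum.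

One question is still open: where does the count begin? The figures so far start from the reactant at its lowest located minimum. The path has a minimum of its own at its reactant end, and that is a separate starting point. Here the step has a 0.6 kcal/mol barrier at ωB97M-V/def2-TZVP//B3LYP-D3(BJ)/def2-SVP in the gas phase, in electronic energy, above the minimum at the reactant end of the path.

Where does the path end once the ring has closed? The step has a -50.7 kcal/mol reaction energy at ωB97M-V/def2-TZVP//B3LYP-D3(BJ)/def2-SVP in the gas phase, in electronic energy, between the minima at the two ends of the path. The path also shows a -42.0 kcal/mol reaction energy at B3LYP-D3(BJ)/def2-SVP in the gas phase, in electronic energy, between the minima at the two ends of the path.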